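`C[C:1]#[N+:7][O-:9].COC(=O)[C:3](F)=[CH2:5]`

Look at the ring of five atoms in which the bonds change: C1, N7 and O9 come from `C[C:1]#[N+:7][O-:9]`, and C3 and C5 come from `[CH2:5]=[C:3](F)C(=O)OC`. What do you see on each partner? In the first molecule, C1 carries the methyl group, N7 stands between C1 and O9 with a positive formal charge, and O9 has the negative one. In the second molecule, C3 carries the fluorine and the ester group, and C5 is the methylene end of the double bond.

How many ways are there to close that ring? Two. C1 and O9 are the reactive ends of one molecule, C3 and C5 those of the other, and each end needs a partner. You can pair them in two ways, and that is the fork.

On the substituted carbon at carbon path, `C[C:1]#[N+:7][O-:9].COC(=O)[C:3](F)=[CH2:5]>>COC(=O)[C@:3]1(F)[C:1](C)=[N:7][O:9][CH2:5]1`, C1-C3 forms and O9-C5 forms. The product is `COC(=O)[C@@:3]1(F)[CH2:5][O:9][N:7]=[C:1]1C`, where C3 keeps its fluorine and ester group and is bonded to C1 and C5.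

On the substituted carbon at oxygen path, `C[C:1]#[N+:7][O-:9].COC(=O)[C:3](F)=[CH2:5]>>COC(=O)[C@@:3]1(F)[O:9][N:7]=[C:1](C)[CH2:5]1`, C1-C5 forms and O9-C3 forms. The product is `COC(=O)[C@:3]1(F)[CH2:5][C:1](C)=[N:7][O:9]1`, where C3 carries the fluorine, the ester group and O9, and C5 stands between C3 and C1.

What do the two paths have in common? Each makes two new bonds in one ring of five atoms. In each, C3-C5 drops to a single bond, and C1-N7 is drawn as a triple bond on the left and a double bond on the right.

That leaves three questions open. How far has each new bond come at its transition state? How high is each barrier? What else tells the two paths apart?

You need one definition for the first question: by bond order is meant the Wiberg bond order in the IAO basis, at B3LYP-D3(BJ)/def2-SVP.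

Follow the substituted carbon at carbon path up to its saddle point. The optimised structure has C1-C3 at 2.19 Å and O9-C5 at 2.16 Å at the transition state of the substituted carbon at carbon path. How far have these two bonds come? C1-C3 has made 30% of its change in bond order, and O9-C5 has made 32% of its change in bond order.

Now turn to the other pairing, where C1 meets C5 and O9 meets C3. This optimised structure has C1-C5 at 2.15 Å and O9-C3 at 2.41 Å at the transition state of the substituted carbon at oxygen path. And the bond orders? C1-C5 has made 32% of its change in bond order, and O9-C3 has made 17% of its change in bond order.

Now for the energies, and here is the convention for all of them: the level is ωB97M-V/def2-TZVP//B3LYP-D3(BJ)/def2-SVP in the gas phase and the energies are given in electronic energy, unless something else is named; a barrier is counted from the separated molecules.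

How high are the two barriers? From the substituted carbon at carbon path to the substituted carbon at oxygen path the barrier in electronic energy above the separated molecules at ωB97M-V/def2-TZVP//B3LYP-D3(BJ)/def2-SVP in the gas phase goes down by 2.0 kcal/mol, from 13.8 kcal/mol to 11.8 kcal/mol. And the verdict? The substituted carbon at oxygen path is favoured over the substituted carbon at carbon path, of the paths computed.

What sets the two transition states apart? Start with their place on the way from the separated molecules to the ring. The transition state is early in both paths.

Next, take the balance between the two new bonds on the path that joins C1 to C3. At the transition state of the substituted carbon at carbon path, O9-C5 and C1-C3 are about equally far along.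

Then look at the two rings as drawn. Both hold C1, N7 and O9 in the same sequence, and they differ in which carbon of the old double bond is tied to O9. What does each ring come to, relative to its starting molecules? The reaction energy in electronic energy between the separate, relaxed molecules of the two sides at ωB97M-V/def2-TZVP//B3LYP-D3(BJ)/def2-SVP in the gas phase on the substituted carbon at oxygen path, -54.5 kcal/mol, is lower than that on the substituted carbon at carbon path, -45.6 kcal/mol.

One last question for you: what do the barriers look like at the geometry's own level? The barrier in electronic energy above the separated molecules at B3LYP-D3(BJ)/def2-SVP in the gas phase on the substituted carbon at oxygen path, 6.9 kcal/mol, is lower than that on the substituted carbon at carbon path, 9.7 kcal/mol.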